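What happens, bond by bond and in energy, when `O=[C:7]=[CH:5]Cl` and `CCC(C)=[C:2]=[O:1]` combine to `CC/C(C)=[C:2]1/[C@H:5](Cl)[C:7](=O)[O:1]1`?

As drawn, from left to right, this step is a [2+2] cycloaddition of two ketenes to a 4-alkylidene beta-lactone (the diketene type).

At the reactant end of the path the bonding is that of the two drawn molecules. In the chlorine-bearing molecule, C7 is the central carbon of the cumulated chain: it carries a double bond to its oxygen and a double bond to C5, and C5 bears the chlorine and one hydrogen. In the other molecule, C2 is the central carbon: it carries a double bond to O1 and a double bond to the carbon that bears the methyl and ethyl groups.

The drawn product holds a four-membered ring of three carbons and one oxygen. Its members are C2, C5, C7 and O1. Read around the ring: O1 joins C2 and C7, C7 joins O1 and C5, C5 joins C7 and C2. C2 keeps its double bond to the carbon with the methyl and ethyl groups, now outside the ring; C5 keeps its chlorine and hydrogen; C7 keeps its own oxygen as a carbonyl group.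

Two bonds form for this: C5-C2 forms and C7-O1 forms. Each links an atom of one molecule to an atom of the other. Of the bonds already present, C5-C7 drops to a single bond, and C2-O1 drops to a single bond.

Three things stay open. How high is the barrier? Where along the path does the transition state lie? And do C5-C2 and C7-O1 change together or one after the other?

For the answers, energies are given in electronic energy at B3LYP-D3(BJ)/def2-SVP in the gas phase, unless something else is named, and a barrier is counted from the complex of the two partners. Likewise, by bond order is meant the Wiberg bond order in the IAO basis.

The atoms to watch along the path are the pairs C5 with C2 and C7 with O1, each pair with its distance and its bond order, and the energy beside them. In the calculation, at 25% of the stretch of the path in which the bonds change the electronic energy at B3LYP-D3(BJ)/def2-SVP in the gas phase is 21.3 kcal/mol above the complex of the two partners, with C5-C2 at 2.12 Å (bond order 0.27), C7-O1 at 2.18 Å (0.15).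

The next thing to locate is the saddle point itself. The transition state lies at 32% of the stretch of the path in which the bonds change, and judged by how far the bond changes have come, the transition state is early.

How high does that saddle point stand? The calculation gives a 22.4 kcal/mol barrier in electronic energy above the complex of the two partners at B3LYP-D3(BJ)/def2-SVP in the gas phase. Right beside it stands a 23.3 kcal/mol barrier in electronic energy above the complex of the two partners at ωB97M-V/def2-TZVP//B3LYP-D3(BJ)/def2-SVP in the gas phase.

Now the two new bonds, each set against the other. Along the path the bonds change in one stage. C5-C2 is further along than C7-O1 at the transition state. Bond by bond, C5-C2 reaches half of its change at 38% of the stretch of the path in which the bonds change, and C7-O1 reaches half of its change at 54% of that stretch.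

Beyond the transition state, the same two pairs of atoms are the ones to look at. On the computed path, at 75% of the stretch of the path in which the bonds change the electronic energy at B3LYP-D3(BJ)/def2-SVP in the gas phase is 6.1 kcal/mol below the complex of the two partners, with C5-C2 at 1.59 Å (bond order 0.91), C7-O1 at 1.53 Å (0.81). The point at 75% of that stretch is not the path's end: its energy stands 25.2 kcal/mol above the minimum at the product end of the path. For the whole step the calculation has a reaction energy in electronic energy between the minima at the two ends of the path at B3LYP-D3(BJ)/def2-SVP in the gas phase that comes to -31.3 kcal/mol.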